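What stands on the page before anything is assumed? The reaction as drawn is `CCOC(=O)C[C@:3](C)([CH3:6])[Se@:2](C)=[O:8]>>CCOC(=O)C[C:3](C)=[CH2:6].C[Se:2][OH:8]`. C3 carries four groups: selenium as Se2, a methyl group, the methylene that leads to the ester group, and C6, a second methyl carbon. Se2 bears its own methyl group and the oxygen O8. H6 is one of the hydrogens on C6.

Which bonds have to change? H6-C6 breaks, H6-O8 forms and C3-Se2 breaks, while C6-C3 rises to a double bond.

The step drawn here, read from left to right, is a selenoxide syn elimination.

What could be inferred from this drawing alone? The forecaster thought the C3-Se2 bond at this tertiary carbon would be weak, which would lower the barrier. The forecaster reasoned that the ester would give no help to the hydrogen on the unactivated methyl carbon C6. The forecaster argued that a weak selenium-oxygen double bond would give way to a selenium-oxygen single bond and a strong O8-H6 bond. It reasoned that the new carbon-carbon pi bond would add to that gain. The forecaster concluded that the barrier would be reachable near room temperature and that the reaction would be clearly exothermic.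

Such a claim needs a number, and a number needs its terms. What exactly is being quoted? Energies are given in electronic energy at ωB97M-V/def2-TZVP//B3LYP-D3(BJ)/def2-SVP in the gas phase and a barrier is counted from the reactant at its lowest located minimum, unless something else is named.

How high, then, does the saddle point stand? The calculation arrives at a 24.0 kcal/mol barrier at ωB97M-V/def2-TZVP//B3LYP-D3(BJ)/def2-SVP in the gas phase, in electronic energy, above the reactant at its lowest located minimum.

The blind forecast of 20.0 kcal/mol for the barrier in electronic energy above the reactant at its lowest located minimum at ωB97M-V/def2-TZVP//B3LYP-D3(BJ)/def2-SVP in the gas phase proved 4.0 kcal/mol too low.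

A sceptic asks next how much of that figure belongs to the method. One set of structures, the saddle point and the minima on both sides as optimised at B3LYP-D3(BJ)/def2-SVP, gives a barrier in electronic energy above the reactant at its lowest located minimum in the gas phase of 15.6 kcal/mol at B3LYP-D3(BJ)/def2-SVP, 23.5 kcal/mol at M06-2X/def2-TZVP, 20.2 kcal/mol at PBE0-D3(BJ)/def2-TZVP, 24.2 kcal/mol at ωB97X-D/def2-TZVP and 24.0 kcal/mol at ωB97M-V/def2-TZVP.

What does each method add to the figure from the geometry's own level? Taking them one at a time, with B3LYP-D3(BJ)/def2-SVP as the reference, M06-2X/def2-TZVP//B3LYP-D3(BJ)/def2-SVP gives a barrier, counted from the reactant at its lowest located minimum, that is 7.9 kcal/mol higher, in electronic energy in the gas phase. The next comparison has the same form: with B3LYP-D3(BJ)/def2-SVP as the reference, PBE0-D3(BJ)/def2-TZVP//B3LYP-D3(BJ)/def2-SVP gives a barrier, counted from the reactant at its lowest located minimum, that is 4.6 kcal/mol higher, in electronic energy in the gas phase. A third completes the row: with B3LYP-D3(BJ)/def2-SVP as the reference, ωB97X-D/def2-TZVP//B3LYP-D3(BJ)/def2-SVP gives a barrier, counted from the reactant at its lowest located minimum, that is 8.6 kcal/mol higher, in electronic energy in the gas phase.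

Where does the step lead, and what does it cost or return?

The step has a -5.1 kcal/mol reaction energy at ωB97M-V/def2-TZVP//B3LYP-D3(BJ)/def2-SVP in the gas phase, in electronic energy, between the minima at the two ends of the path.

It also has a -6.5 kcal/mol reaction energy at B3LYP-D3(BJ)/def2-SVP in the gas phase, in electronic energy, between the minima at the two ends of the path.

The two sides show a 2.0 kcal/mol reaction energy at ωB97M-V/def2-TZVP//B3LYP-D3(BJ)/def2-SVP in the gas phase, in electronic energy, between the separate, relaxed molecules of the two sides.

The blind forecast of -15.0 kcal/mol for the reaction energy in electronic energy between the separate, relaxed molecules of the two sides at ωB97M-V/def2-TZVP//B3LYP-D3(BJ)/def2-SVP in the gas phase proved 17.0 kcal/mol too low.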